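`C/[N+:8]([CH2-:10])=[CH:5]/[C:1](C)=[O:4].CC(=O)N[CH:9]=[CH2:7]`

An acetyl group sits on C5 of `C/[N+:8]([CH2-:10])=[CH:5]/[C:1](C)=[O:4]`, and N8, next to C5, bears a methyl group and a formal positive charge. C10, the other carbon on N8, is a methylene end with a formal negative charge. In `CC(=O)N[CH:9]=[CH2:7]`, an acetamido group sits on C9, bonded through its nitrogen, and C7 is a bare methylene end. The step as drawn is `C/[N+:8]([CH2-:10])=[CH:5]/[C:1](C)=[O:4].CC(=O)N[CH:9]=[CH2:7]>>CC(=O)N[C@@H:9]1[CH2:10][N:8](C)[C@@H:5]([C:1](C)=[O:4])[CH2:7]1`. As drawn, from left to right, this step is a 1,3-dipolar cycloaddition of an azomethine ylide to an alkene.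

Which atoms are joined, and which bonds change? C5-C7 forms and C10-C9 forms: two new bonds, each running from a carbon of the azomethine ylide to a carbon of the alkene. C7-C9 drops to a single bond. The double bond drawn at N8 is single in the product, where N8 is neutral.

What is new in the product? A five-membered ring closes through C5, C7, C9, C10 and N8. C7 and C10 are now methylene groups of that ring, and C5 and C9 are stereocentres as drawn, each with one hydrogen beside its acetyl or acetamido group.

On geometries from B3LYP-D3(BJ)/def2-SVP throughout: electronic energies in the gas phase, with barriers from the separated molecules. The transition state computed for this step is the endo one. 9.7 kcal/mol at M06-2X/def2-TZVP, 9.3 kcal/mol at ωB97M-V/def2-TZVP: this step's barrier moves by -0.4 kcal/mol between the two. The moves of 170 steps computed alike in its class have the median -0.3 kcal/mol; between -0.8 kcal/mol and +0.1 kcal/mol fall eight of ten moves: this step lies inside that span. A small median move, -0.3 kcal/mol: the allowance is what to mind; what carries over to a next step computed alike is the barrier at M06-2X/def2-TZVP plus the class's median, with an allowance of 0.5 kcal/mol, as an estimate of the barrier at ωB97M-V/def2-TZVP: no fewer than eight of ten counted steps lay within the allowance. By themselves this step's two barriers differ by 0.4 kcal/mol; once the median is added the distance is 0.1 kcal/mol (the sum: 9.4 kcal/mol): within the allowance. None of the 170 steps counted is this step.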